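`C[C@H:6]1[CH:4]=[C:3](C2CCCC2)[CH2:8][S:7]1(=O)=O>>C/[CH:6]=[CH:4]/[C:3](C1CCCC1)=[CH2:8].O=[S:7]=O`

`C[C@H:6]1[CH:4]=[C:3](C2CCC2)[CH2:8][S:7]1(=O)=O>>C/[CH:6]=[CH:4]/[C:3](C1CCC1)=[CH2:8].O=[S:7]=O`

Each of the two reactions drawn here, read from left to right, is a cheletropic loss of sulfur dioxide from a 3-sulfolene to a diene.

Same core in both: each reactant is a five-membered ring of one sulfur and four carbons, with two oxygens on the sulfur, one ring double bond and a methyl group on a stereocentre. Ring walk, same labels in both: S7, C6 with the methyl group, C4, C3, C8, back to S7. C4 and C3 share the ring double bond. Two bonds break, C6-S7 and C8-S7, and the sulfur leaves with both its oxygens. The four ring carbons stay joined as a chain, and the double bonds shift along it: C6-C4 rises to a double bond, C3-C8 rises to a double bond, C4-C3 drops to a single bond. One thing differs, the group on C3: the cyclopentyl member carries a cyclopentyl group there, the cyclobutyl member a cyclobutyl group. C3 is an end of neither breaking bond. It sits next to C8, an end of C8-S7, and it is an end of both C4-C3 and C3-C8. Products in each member: sulfur dioxide and an open-chain diene, with C8 as a terminal methylene, the ring group on C3, and a trans double bond between C4 and C6, which keeps the methyl group.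

All barriers here are electronic energies in the gas phase; the zero of both barriers is the reactant at its lowest located minimum; no lower barrier is named where the two lie within 1.0 kcal/mol; both levels use one set of geometries, optimised at B3LYP-D3(BJ)/def2-SVP. For the cyclopentyl member the barrier at M06-2X/def2-TZVP is 31.3 kcal/mol, for the cyclobutyl member it is 32.7 kcal/mol; the cyclopentyl member's is the lower by 1.4 kcal/mol. At ωB97M-V/def2-TZVP one finds a barrier of 33.3 kcal/mol for the cyclopentyl member and of 34.5 kcal/mol for the cyclobutyl member; the cyclopentyl member's is the lower by 1.2 kcal/mol. With the change of level the cyclopentyl member's barrier moves by +2.0 kcal/mol and the cyclobutyl member's by +1.8 kcal/mol; the cyclobutyl member's barrier less the cyclopentyl member's makes a gap of +1.4 kcal/mol before the change and of +1.2 kcal/mol after, a move of 0.2 kcal/mol. For the 397 pairs counted in this class, which 293 reactions make up, the sizes of the moves have these medians: 2.1 kcal/mol for a barrier, 0.2 kcal/mol for a gap; for eight of ten gaps the move is 0.4 kcal/mol or less; the order that is called at M06-2X/def2-TZVP, in 240 pairs, stands at ωB97M-V/def2-TZVP in 227, is turned round in none and is too close to call in 13; this pair is among those counted. Turning to a further pair of the class, carry the gap over from M06-2X/def2-TZVP to ωB97M-V/def2-TZVP unchanged and allow 0.4 kcal/mol, which covers eight cases of ten; against a gap's 0.2 kcal/mol, a barrier's own median move is 2.1 kcal/mol: twice as much or more; the 0.4 kcal/mol comes from the spread of the gaps' moves and says nothing of the error of either level. Here the gap moves by 0.2 kcal/mol, which is within the allowance of 0.4 kcal/mol; the cyclopentyl member has the lower barrier at M06-2X/def2-TZVP and at ωB97M-V/def2-TZVP alike: the order holds.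

How often such an estimate holds was counted on some computed cases of the class; for further cases it may hold less often.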